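`CC(C)(C)[C@H:7]1[C:6](=O)[CH:2]=[C:1]1C(F)(F)F>>CC(C)(C)/[CH:7]=[C:1](/C(F)(F)F)[CH:2]=[C:6]=O`

`O=[C:6]1[CH:2]=[C:1](C(F)(F)F)[C@@H:7]1Cl>>O=[C:6]=[CH:2]/[C:1](C(F)(F)F)=[CH:7]\Cl`

The two reactions shown share their class: either one, taken from left to right as drawn, is an electrocyclic ring opening of a cyclobutenone to a vinylketene.

The single change between the two structures is the group on C7: the tert-butyl member carries a tert-butyl group there, the chloro member a chlorine atom. On the left-hand side of each reaction stands a four-membered carbon ring bearing a ketone. Its ring atoms are C1, C2, C6 and C7: C6 is the carbonyl carbon, C2 and C1 share the ring double bond, and C7 is bonded to both C1 and C6. On the right-hand side stands an open chain with a ketene end, made up of C2, C6 and the oxygen on C6. The same bonds change in both members. C6-C7 breaks, and the right-hand side has no bond between these two atoms. C6-C2 rises to a double bond. C1-C7 rises to a double bond. C2-C1 drops to a single bond. The varied group is bonded directly to C7 on each side, an atom whose bonds change. On the left-hand side, C7 is a ring atom bonded to C6. On the right-hand side, C7 is the chain end, doubly bonded to C1, and three atoms separate the group from C6.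

For both members the reaction energy is taken between the reactant and the product, each at its lowest located minimum, right-hand side less left-hand side; reactants and products keep their gas-phase structures, and the solvent model is applied to these in a single-point calculation; reaction energies are ranked with their signs, the more negative being the lower, and not ranked at 1.0 kcal/mol or less apart; only the medium changes; the reaction energies stay electronic and at B3LYP-D3(BJ)/def2-SVP.

The tert-butyl member has a reaction energy of -1.9 kcal/mol in the gas phase, the chloro member one of -10.4 kcal/mol; the two differ by 8.5 kcal/mol, with the chloro member the lower.

In a conductor-like polarizable continuum model of acetonitrile, -1.1 kcal/mol is computed as the reaction energy of the tert-butyl member, -7.8 kcal/mol as that of the chloro member; the difference comes to 6.7 kcal/mol, and the lower value belongs to the chloro member.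

On paper, the chloro member's reaction forwards and the tert-butyl member's backwards add up to an exchange, whose energy is the chloro member's reaction energy less the tert-butyl member's.

On going from the gas phase to the conductor-like model of acetonitrile the reaction energy of the tert-butyl member shifts by +0.8 kcal/mol, the one of the chloro member by +2.6 kcal/mol; with its sign, the difference is -8.5 kcal/mol before and -6.7 kcal/mol after the change, 1.8 kcal/mol apart.

For this class the count runs over 275 pairs, which draw on 256 reactions: the median sizes are 1.8 kcal/mol for the shift of a reaction energy and 0.5 kcal/mol for the change of a difference; in eight pairs out of ten the change stays at 1.0 kcal/mol or less; a lower member can be named in the gas phase in 198 pairs: in the conductor-like model of acetonitrile the same member is lower in 184, the other in none, and the call is too close in 14; this pair was itself counted.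

On a further pair from this class, carry the difference in the gas phase over unchanged; eight times out of ten the difference in the conductor-like model of acetonitrile lies within 1.0 kcal/mol of that; in 184 of the 198 ranked pairs the lower member stays the same; one reaction energy alone shifts by 1.8 kcal/mol in the median, at least double the 0.5 kcal/mol of a difference; what is measured is the change of medium, not the error of the continuum model.

For this pair the rule is off by 1.8 kcal/mol, a miss outside the 1.0 kcal/mol that covers eight pairs in ten; the chloro member stays the lower member, in the gas phase and in the conductor-like model of acetonitrile.

How often such an estimate holds was counted on some computed cases of the class; for further cases it may hold less often.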